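Notes to self on the chloroketene plus ethyl vinyl ether ring closure, `O=[C:7]=[CH:4]Cl.CCO[CH:5]=[CH2:6]>>CCO[C@@H:5]1[C@@H:4](Cl)[C:7](=O)[CH2:6]1`. Start with what sits where. In `O=[C:7]=[CH:4]Cl` the atom C7 carries the oxygen and is doubly bonded to C4, and C4 bears the chlorine and one hydrogen. In `CCO[CH:5]=[CH2:6]` the atom C5 carries the ethoxy group and C6 is the plain methylene end. The product `CCO[C@@H:5]1[C@@H:4](Cl)[C:7](=O)[CH2:6]1` is a four-membered ring ketone with the chlorine and the ethoxy group on neighbouring ring carbons. To get there, C4-C5 forms and C7-C6 forms. The double bond C4-C7 drops to a single bond, and C6-C5 drops to a single bond as well.

What would one say from the drawings alone? The forecaster reasoned that C6 would attack C7. It reasoned that the ethoxy oxygen would steady positive charge growing on C5, while negative charge would spread over the ketene oxygen and C4. The forecaster concluded that C7-C6 would change before C4-C5. It thought the closure of the second bond would run on continuously from a single saddle point, so the path was expected to have one stage with no separate intermediate. The forecaster judged the first bond to be about midway at the saddle point, so the transition state was expected to be central. The forecaster argued that the chlorine would make the ketene a stronger electrophile and that the ethoxy group would make the alkene a stronger nucleophile. A barrier on that footing was guessed.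

Conventions before anything else: energies are given in electronic energy at B3LYP-D3(BJ)/def2-SVP in the gas phase, unless something else is named, and a barrier is counted from the complex of the two partners. Also, the bond orders are of Wiberg's kind, in the IAO basis.

Now walk the path from the reactant end and look at the two open contacts. In the calculation, at 1% of the stretch of the path in which the bonds change the electronic energy at B3LYP-D3(BJ)/def2-SVP in the gas phase is 3.8 kcal/mol above the complex of the two partners, with C4-C5 at 2.95 Å (bond order 0.01), C7-C6 at 2.53 Å (0.09).

Where is the top? The climb comes out as a barrier in electronic energy above the complex of the two partners at B3LYP-D3(BJ)/def2-SVP in the gas phase that comes to 10.4 kcal/mol. On the same geometries the second method gives a barrier in electronic energy above the complex of the two partners at ωB97M-V/def2-TZVP//B3LYP-D3(BJ)/def2-SVP in the gas phase that comes to 13.0 kcal/mol. On the height, the blind forecast of 14.0 kcal/mol for the barrier in electronic energy above the complex of the two partners at B3LYP-D3(BJ)/def2-SVP in the gas phase lies 3.6 kcal/mol over the calculated value.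

As for its place on the path, the transition state comes at 28% of the stretch of the path in which the bonds change. The blind forecast that the transition state would be central does not hold: judged by how far the bond changes have come, the transition state is early.

Do the two new bonds keep pace there? The computed bond orders say that at the transition state, C7-C6 is further along than C4-C5. The midpoints are worth writing down: C7-C6 reaches half of its change at 27% of the stretch of the path in which the bonds change, whereas C4-C5 reaches half of its change at 66% of that stretch. Sequence, then: the blind forecast that C7-C6 would change before C4-C5 along the path holds: along the path C7-C6 changes before C4-C5.

Next thing to check is the far side of the top, where the gap between C4 and C5 is what remains to watch. There, at 76% of the stretch of the path in which the bonds change the electronic energy at B3LYP-D3(BJ)/def2-SVP in the gas phase is 1.8 kcal/mol above the complex of the two partners, with C4-C5 at 2.11 Å (bond order 0.59), C7-C6 at 1.55 Å (0.90).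

Last item, the overall profile. The blind forecast that the path would run in one stage holds: the path has a single stage.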